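`CC(=O)O[CH2:2][CH2:8][S@:4](C)=[O:9]`

On C2 of the reactant sits the single-bonded oxygen of an acetate ester, along with two hydrogens, one of them named H2. Next door, C8 carries two hydrogens and the sulfur S4 of a methyl sulfoxide. S4 bears a methyl group and O9, which is drawn doubly bonded to it, and the drawing marks S4 as a stereocentre. So C2 and C8 make a plain two-carbon link between the ester oxygen and the sulfur.

The reaction as drawn is `CC(=O)O[CH2:2][CH2:8][S@:4](C)=[O:9]>>CC(=O)O[CH:2]=[CH2:8].C[S:4][OH:9]`. As drawn, from left to right, this step is a sulfoxide syn elimination.

One molecule goes in and two come out. The hydrogen that moves and the sulfur that departs sit on neighbouring carbons, C2 and C8, and the oxygen that takes up the hydrogen is the one attached to that same sulfur. Five named atoms do the work: H2, C2, C8, S4 and O9. H2 leaves carbon for oxygen: H2-C2 breaks and H2-O9 forms. C8-S4 breaks as well, and that cuts the sulfur group away from the carbon chain. The acetate group is on neither side of any bond change, and its oxygen stays on C2.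

The new feature of the organic product, vinyl acetate, is its carbon-carbon double bond: C2-C8 rises to a double bond, C2 now bears the ester oxygen and one hydrogen, and C8 bears two hydrogens. The other product is methanesulfenic acid, in which S4 bears the methyl group and O9, S4-O9 drops to a single bond, and O9 now bears the former H2.

The geometries come from B3LYP-D3(BJ)/def2-SVP; the barriers, electronic energies in the gas phase, count from the reactant at its lowest located minimum. Between B3LYP/def2-SVP and B3LYP-D3(BJ)/def2-SVP this step's barrier moves by +1.8 kcal/mol: from 25.5 kcal/mol to 27.3 kcal/mol. Eight of ten of the 48 steps of its class computed alike show a move between -0.3 kcal/mol and +1.4 kcal/mol, with a median of +0.7 kcal/mol: this step lies over the upper end of that span. A next step of this class computed alike: its barrier at B3LYP/def2-SVP plus the class's median, give or take 1.0 kcal/mol, is what to expect at B3LYP-D3(BJ)/def2-SVP: it held in eight of ten or more of these steps. On this step itself 25.5 kcal/mol with the median added gives 26.2 kcal/mol, 1.1 kcal/mol from the 27.3 kcal/mol at B3LYP-D3(BJ)/def2-SVP: outside that allowance; without the median added the miss is 1.8 kcal/mol; this step is itself among the 48 steps counted. B3LYP-D3(BJ)/def2-SVP puts this step's barrier too low: on the same geometries ωB97M-V/def2-TZVP gives 39.0 kcal/mol.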